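The groups on the reacting atoms can be read straight off the drawing: `[H]/[N:7]=[C:4](/[C:10](O)=[CH:5]\[CH3:2])[CH2:8]O>>O[CH3:8].O[C:10](=[C:4]=[NH:7])[CH:5]=[CH2:2]`. Steps of two public data sets, computed anew, with the same pattern of forming, breaking and order-changing bonds between the same elements make up its class.

The single starting molecule, `[H]/[N:7]=[C:4]([CH2:8]O)/[C:10](O)=[CH:5]\[CH3:2]`, is an open chain of five carbons, running C8, C4, C10, C5, C2. C8, at one end, is a methylene carbon carrying a hydroxyl group. Its neighbour C4 is the carbon of an imine, doubly bonded to N7, and N7 bears one hydrogen. C10 carries a second hydroxyl group and is doubly bonded to C5, which makes that part of the chain an enol. C5 bears one hydrogen and the methyl carbon C2, and H2 is one of the three hydrogens on that methyl group. The imine and the enol double bond are joined through the single bond C10-C4.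

One molecule goes in and two come out. Two bonds break and one forms: C2-H2 breaks, C8-C4 breaks, and C8-H2 forms. H2 thus passes from the methyl carbon at one end of the chain to the hydroxyl-bearing carbon at the other, and C8 leaves with its hydroxyl group. Along the remaining four carbons, C2-C5 rises to a double bond, C10-C5 drops to a single bond, and C10-C4 rises to a double bond. C4-N7 is drawn double on both sides. At the saddle point, C2, H2, C8, C4, C10 and C5 make up a ring of six atoms, and N7 stands outside it.

The piece that comes off is methanol, `CO`. The other product, `[CH2:2]=[CH:5][C:10](O)=[C:4]=[NH:7]`, is a ketenimine: C4 now bears two double bonds, and C10 bears its hydroxyl group and a new vinyl group.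

Both barriers are electronic energies in the gas phase, counted from the minimum at the reactant end of the path, on geometries from B3LYP-D3(BJ)/def2-SVP. This step's barrier is 90.5 kcal/mol at B3LYP/def2-SVP and 90.0 kcal/mol at B3LYP-D3(BJ)/def2-SVP: it moves by -0.5 kcal/mol. Its class, 30 steps computed alike, has a median of -1.1 kcal/mol for that change, with eight of ten from -1.5 kcal/mol to -0.6 kcal/mol: this step lies over the upper end of that span. In eight of ten or more of these steps the class's median, added to the barrier at B3LYP/def2-SVP, gave the barrier at B3LYP-D3(BJ)/def2-SVP to within 0.5 kcal/mol: on a next step of the class computed alike allow for that much. This step's own sum, 89.4 kcal/mol, misses its barrier at B3LYP-D3(BJ)/def2-SVP by 0.6 kcal/mol: more than the allowance; with nothing added the two barriers lie 0.5 kcal/mol apart; this step is one of the 30 steps counted. This step's barrier is better taken from ωB97M-V/def2-TZVP, which on the same geometries gives 98.1 kcal/mol.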